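`C/[CH:2]=[C:4](/[C:8](=[OH+])[CH:7]=[CH2:1])[O:6]C`

A: The one bond to make is C1-C2, in `C/[CH:2]=[C:4](/[C:8](=[OH+])[CH:7]=[CH2:1])[O:6]C>>C[C@@H:2]1[CH2:1][CH+:7][C:8](O)=[C:4]1[O:6]C`. As drawn, no bond breaks outright.

B: What else changes across the arrow?

A: C1-C7 drops to a single bond. C4-C2 drops to a single bond as well, and so does the bond from C8 to its oxygen, while C4-C8 rises to a double bond. The new bond joins the two ends of the open chain, the methylene end C1 and the methyl-bearing carbon C2. The product as drawn holds a five-membered ring of carbon atoms.

B: And the charge?

A: The reactant has the formal positive charge drawn on the oxygen attached to C8, and the product has it on C7. That oxygen carries its hydrogen on both sides of the arrow, and the methoxy oxygen O6 stays on C4.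

B: What do we call this step?

A: As drawn, from left to right, this step is a Nazarov cyclisation.

B: Then the open questions. How high is the saddle point on the way to that ring? From where does one count it? And how far does the number move when the same geometries go to other levels?

A: Fix the convention first. Barriers are counted from the reactant at its lowest located minimum; unless something else is named they are given in electronic energy, in the gas phase, at ωB97M-V/def2-TZVP//B3LYP-D3(BJ)/def2-SVP. On that count, the ring closure carries a 17.4 kcal/mol barrier in electronic energy above the reactant at its lowest located minimum at ωB97M-V/def2-TZVP//B3LYP-D3(BJ)/def2-SVP in the gas phase.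

B: Does the path itself offer another starting point?

A: It does, in the minimum at its reactant end. Counted from there, the same saddle point carries a 9.4 kcal/mol barrier in electronic energy above the minimum at the reactant end of the path at ωB97M-V/def2-TZVP//B3LYP-D3(BJ)/def2-SVP in the gas phase.

B: Two correct numbers for one saddle point, then. Now keep the geometries and change the level. What does each one give?

A: Side by side, the barrier in electronic energy above the reactant at its lowest located minimum in the gas phase, always with the saddle point and the minima on both sides as optimised at B3LYP-D3(BJ)/def2-SVP, comes to 16.9 kcal/mol at B3LYP-D3(BJ)/def2-SVP, 17.7 kcal/mol at M06-2X/6-311+G(d,p), 17.8 kcal/mol at M06-2X/6-31G(d), 17.6 kcal/mol at ωB97X-D/def2-TZVP and 17.4 kcal/mol at ωB97M-V/def2-TZVP.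

B: And each shift against the level of the geometries themselves?

A: In electronic energy in the gas phase, the change from B3LYP-D3(BJ)/def2-SVP to M06-2X/6-311+G(d,p)//B3LYP-D3(BJ)/def2-SVP moves the barrier, counted from the reactant at its lowest located minimum, by 0.8 kcal/mol, which counts as about the same. Next, in electronic energy in the gas phase, the change from B3LYP-D3(BJ)/def2-SVP to M06-2X/6-31G(d)//B3LYP-D3(BJ)/def2-SVP moves the barrier, counted from the reactant at its lowest located minimum, by 0.9 kcal/mol, which counts as about the same. For the third, in electronic energy in the gas phase, the change from B3LYP-D3(BJ)/def2-SVP to ωB97X-D/def2-TZVP//B3LYP-D3(BJ)/def2-SVP moves the barrier, counted from the reactant at its lowest located minimum, by 0.7 kcal/mol, which counts as about the same.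

B: Where does the step lead?

A: The step shows a reaction energy of -27.9 kcal/mol in electronic energy between the minima at the two ends of the path at ωB97M-V/def2-TZVP//B3LYP-D3(BJ)/def2-SVP in the gas phase. It also shows a reaction energy of -24.6 kcal/mol in electronic energy between the minima at the two ends of the path at B3LYP-D3(BJ)/def2-SVP in the gas phase.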